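`[CH2:9]=[S+:4][O-:1].C[C:7](C)=[CH:6]C(F)(F)F`

Start from the drawing. C7 carries two methyl groups, C6 carries a hydrogen and the trifluoromethyl group, and a double bond joins these two carbons. The other partner is a three-atom chain: the methylene end C9 sits on S4, which bears the formal positive charge, and S4 is joined to O1, which bears the formal negative charge. The step as drawn: `[CH2:9]=[S+:4][O-:1].C[C:7](C)=[CH:6]C(F)(F)F>>C[C:7]1(C)[CH2:9][S:4][O:1][C@@H:6]1C(F)(F)F`.

The step drawn here, read from left to right, is a 1,3-dipolar cycloaddition of a sulfine (a thiocarbonyl oxide) to an alkene.

C9-C7 and O1-C6 form, while C9-S4 and C7-C6 each drop to a single bond. The product ring holds C7, C9, S4, O1 and C6, with five atoms in all, and the trifluoromethyl group stays on C6. The path taken here is the exo one, with the trifluoromethyl group as the reference.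

From the structures, the forecaster reasoned that C7 becoming quaternary would raise the barrier. It judged that the trifluoromethyl group would lower the barrier only in part by draining electron density from the alkene. The forecaster concluded that the barrier should end up raised on balance. For the overall energy, the forecaster argued that new sigma bonds replacing pi interactions should make the step clearly downhill. It also expected the weak carbon-sulfur pi bond to help. The forecaster reasoned that the quaternary carbon and the contacts between the methyl and trifluoromethyl groups would trim that release.

Now the convention for everything below: unless something else is named, an energy here is an electronic energy at ωB97M-V/def2-TZVP on geometries from B3LYP-D3(BJ)/def2-SVP in the gas phase, and a barrier is counted from the separated molecules. The calculation gives a 23.9 kcal/mol barrier in electronic energy above the separated molecules at ωB97M-V/def2-TZVP//B3LYP-D3(BJ)/def2-SVP in the gas phase. The blind forecast of 19.0 kcal/mol for the barrier in electronic energy above the separated molecules at ωB97M-V/def2-TZVP//B3LYP-D3(BJ)/def2-SVP in the gas phase came out 4.9 kcal/mol too low.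

For the same saddle point, the calculation also holds a 28.3 kcal/mol barrier in electronic energy above the complex of the two partners at ωB97M-V/def2-TZVP//B3LYP-D3(BJ)/def2-SVP in the gas phase. Counted from the complex of the two partners the barrier in electronic energy at B3LYP-D3(BJ)/def2-SVP in the gas phase is 8.5 kcal/mol higher than counted from the separated molecules. Keep basis-set superposition in mind: with a double-zeta basis, partners that sit close use each other's basis functions, so the complex and the saddle point both come out a few kcal/mol too low relative to the separated molecules.

Next question: what happens to the barrier when the geometries stay fixed and the method changes? On the geometries optimised at B3LYP-D3(BJ)/def2-SVP, the saddle point's and those of the minima on both sides, the barrier in electronic energy above the separated molecules in the gas phase comes to 11.5 kcal/mol at B3LYP-D3(BJ)/def2-SVP, 14.4 kcal/mol at M06-2X/6-31G(d), 26.8 kcal/mol at ωB97X-D/def2-TZVP and 23.9 kcal/mol at ωB97M-V/def2-TZVP. Going from B3LYP-D3(BJ)/def2-SVP to M06-2X/6-31G(d)//B3LYP-D3(BJ)/def2-SVP, in electronic energy in the gas phase, raises the barrier, counted from the separated molecules, by 2.9 kcal/mol. Likewise, going from B3LYP-D3(BJ)/def2-SVP to ωB97X-D/def2-TZVP//B3LYP-D3(BJ)/def2-SVP, in electronic energy in the gas phase, raises the barrier, counted from the separated molecules, by 15.3 kcal/mol.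

Last, where the step leads. The step shows a reaction energy in electronic energy between the minima at the two ends of the path at ωB97M-V/def2-TZVP//B3LYP-D3(BJ)/def2-SVP in the gas phase that comes to -29.0 kcal/mol. The calculation also yields a reaction energy in electronic energy between the minima at the two ends of the path at B3LYP-D3(BJ)/def2-SVP in the gas phase that comes to -34.8 kcal/mol. The two sides have a reaction energy in electronic energy between the separate, relaxed molecules of the two sides at ωB97M-V/def2-TZVP//B3LYP-D3(BJ)/def2-SVP in the gas phase that comes to -33.4 kcal/mol. The blind forecast of -30.0 kcal/mol for the reaction energy in electronic energy between the separate, relaxed molecules of the two sides at ωB97M-V/def2-TZVP//B3LYP-D3(BJ)/def2-SVP in the gas phase came out 3.4 kcal/mol too high.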